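Start with the drawing, and look at the groups on and next to the reacting atoms: `[H]/N=C(/N)[CH:1]=[O:2].C[O:4][CH3:5]>>[H]/N=C(/N)[CH:1]([O:2][CH3:5])[O:4]C`. Two carbon-oxygen bonds form, a carbon-oxygen bond breaks and a carbon-oxygen double bond becomes a single bond: this step and the other members of its class, steps that start from two molecules, taken from a public data set and computed anew, share this pattern of bonds. Membership goes by the changing bonds and by which of them share an atom, not by what else the molecules bear; the largest member has 10 non-hydrogen atoms. What do you have in front of you? The left-hand molecule is an aldehyde: C1 bears one hydrogen and a double bond to O2, and its third neighbour is a carbon that carries an amino group and an imine nitrogen with its own hydrogen. The partner is dimethyl ether, where O4 stands between two methyl groups, and one of those methyl carbons is C5. Which bonds change? The ether oxygen O4 binds to C1, and O4-C1 is a new bond. The methyl carbon C5 passes from O4 to O2: C5-O4 breaks and C5-O2 forms. C1-O2 drops to a single bond. Where do these atoms meet? At the saddle point, C1, O2, C5 and O4 form a ring of four atoms. And what do you get? The product is a dimethyl acetal: C1 bears two methoxy groups, the one on O2 with C5 as its methyl, the other on O4. The geometries come from B3LYP-D3(BJ)/def2-SVP; the barriers, electronic energies in the gas phase, count from the separated molecules. This step's barrier is 66.8 kcal/mol at M06-2X/def2-TZVP and 63.9 kcal/mol at ωB97M-V/def2-TZVP: it moves by -2.9 kcal/mol. Of its class 102 steps are computed alike: for them that move has a median of -2.1 kcal/mol, and eight of ten lie between -3.4 kcal/mol and -1.1 kcal/mol: this step lies inside that span. For a next step of this class computed alike, add the class's median to its barrier at M06-2X/def2-TZVP and allow 1.3 kcal/mol either way for the barrier at ωB97M-V/def2-TZVP: in the class itself that held for eight of ten or more of the steps. If nothing is added, this step's barrier at M06-2X/def2-TZVP is 2.9 kcal/mol off the one at ωB97M-V/def2-TZVP; once the median is added the distance is 0.8 kcal/mol (the sum: 64.7 kcal/mol): within the allowance. This step belongs to the 102 steps counted.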